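`C[SiH:7](C)[CH2:3][C:5](c1ccncc1)=[O:6]>>C[SiH:7](C)[O:6][C:5](c1ccncc1)=[CH2:3]`

`C[SiH:7](C)[CH2:3][CH:5]=[O:6]>>C[SiH:7](C)[O:6][CH:5]=[CH2:3]`

The two reactions shown share their class: either one, taken from left to right as drawn, is a 1,3-shift of a silyl group from carbon to oxygen.

Both members carry the same silicon unit, Si7 with two methyl groups and one hydrogen on it, and the same three-atom chain of C3, C5 and O6. On the left-hand side of each reaction, Si7 is bonded to the methylene carbon C3, C3 is bonded to C5, and C5 is double-bonded to O6. The 4-pyridyl member starts as a ketone and the hydrogen member as an aldehyde, each with silicon on the carbon next to the carbonyl. On the right-hand side of each, Si7 is bonded to O6, O6 is bonded to C5, and C5 is double-bonded to C3, now a terminal methylene. The new bond is Si7-O6, and Si7-C3 is gone. C3-C5 rises to a double bond and C5-O6 drops to a single bond. The one group that changes is the substituent on C5: a pyridine ring, joined through the carbon opposite its nitrogen, in the 4-pyridyl member, and a hydrogen atom in the hydrogen member. It stands on C5 on both sides of each reaction. C5 is itself an atom whose bonds change, and it is the neighbour of C3 and O6, the two atoms that hold silicon on one side or the other.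

Structures are not part of the comparison: reactants and products are the gas-phase ones in both media; right-hand side less left-hand side, taken between the reactant and the product, each at its lowest located minimum: that is either member's reaction energy; a difference of 1.0 kcal/mol or less is too close to call; above that, the lower reaction energy is the more negative or less positive one; the level B3LYP-D3(BJ)/def2-SVP and electronic energy are common to the four reaction energies.

In the gas phase, -8.0 kcal/mol is computed as the reaction energy of the 4-pyridyl member, -9.5 kcal/mol as that of the hydrogen member: a difference of 1.5 kcal/mol, and the hydrogen member lies lower.

In a conductor-like polarizable continuum model of toluene the reaction energy of the 4-pyridyl member is -7.2 kcal/mol and that of the hydrogen member -8.5 kcal/mol: a difference of 1.3 kcal/mol, and the hydrogen member lies lower.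

The hydrogen member's reaction energy less the 4-pyridyl member's equals the energy of an exchange on paper, in which the hydrogen member's reaction runs forwards and the 4-pyridyl member's backwards.

Between the gas phase and the conductor-like model of toluene the shifts in reaction energy are +0.8 kcal/mol for the 4-pyridyl member, +1.0 kcal/mol for the hydrogen member; with its sign, the difference is -1.5 kcal/mol before and -1.3 kcal/mol after the change, 0.2 kcal/mol apart.

From 185 reactions of this class 196 pairs were formed and counted: 0.2 kcal/mol is the median size of a difference's change, 1.0 kcal/mol that of a reaction energy's shift; in eight pairs out of ten the change is 0.4 kcal/mol or less; a lower member can be named in the gas phase in 145 pairs: in the conductor-like model of toluene the same member is lower in 143, the other in none, and the call is too close in 2; this pair was itself counted for the class.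

In the case of one more pair from this class, no correction is applied: the difference in the gas phase is taken over in the conductor-like model of toluene, and eight times out of ten that misses by 0.4 kcal/mol or less; in 143 of the 145 ranked pairs the lower member stays the same; a difference changes by 0.2 kcal/mol in the median, a reaction energy on its own shifts by 1.0 kcal/mol: at least twice as much; whether the continuum model is right in itself, these counts do not say.

In this pair the difference changes by 0.2 kcal/mol, within the rule's 0.4 kcal/mol; and the hydrogen member keeps the lower reaction energy from the gas phase to the conductor-like model of toluene.

How often such an estimate holds was counted on some computed cases of the class; for further cases it may hold less often.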